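Let us start with what the forecaster has on the board and what is missing. It has the reactant `[H]/N=[CH:2]/[C:5](=C)[C:4]#[C:7][NH2:6]`, the product `[H]/N=[CH:2]/[C:4]([C-:7]=[NH2+:6])=[C:5]=C`, the list of bonds that change, and the kind of calculation that is to follow. It has no energy, no length and no bond order.

We read the drawing for ourselves. C2 is the imine carbon, and in the reactant it hangs on C5, the carbon that also carries the methylene end and the alkyne carbon C4. In the product C2 hangs on C4. Two events are therefore fixed by the drawing: C2-C4 forms and C5-C2 breaks. The three reacting atoms C2, C4 and C5 make a ring of three at the transition state. On the far side of C4 sits C7, which carries the amino nitrogen N6 and is drawn with a negative formal charge in the product, N6 with a positive one.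

Now the forecast. The forecaster pictured C2 sliding from C5 to C4 through a bridged arrangement, bonded in part to both carbons. The forecaster reasoned that a migrating trigonal carbon would bridge poorly compared with a hydrogen, so the barrier should be high. It thought that giving up a conjugated enyne for a carbene would cost energy even with the amino group next to the carbene centre. The forecaster inferred that the transition state should therefore lie toward the product side. It expected both C2-C4 and C5-C2 to have the lengths of a bridging carbon at the saddle point, with the forming bond the slightly shorter of the two.

We turn to the optimised saddle point, which has a single imaginary frequency of 536i cm-1. We begin with the new bond, and the geometry shows C2-C4 measuring 1.59 Å at the transition state. The forecast of 1.80 Å for C2-C4 came out 0.21 Å too long. For scale, the same bond ends as C2-C4 measuring 1.48 Å at the product end of the path. The old bond starts as C5-C2 measuring 1.48 Å at the reactant end of the path, and at the saddle point we find C5-C2 measuring 1.74 Å at the transition state. For this bond, the forecast of 1.85 Å for C5-C2 came out 0.11 Å too long, which counts as a hit.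

How far along is the reorganisation when we count electrons and not distances? A word on definitions: bond orders are Wiberg bond orders in the IAO basis and charges are IAO charges, at B3LYP-D3(BJ)/def2-SVP. In the three-membered ring we have a bond order of 0.72 for C2-C4 at the transition state and a bond order of 0.55 for C5-C2. Around it, the neighbours show a bond order of 1.41 for C5-C4, a bond order of 1.48 for C4-C7 and a bond order of 1.59 for N6-C7. Expressed as progress, C2-C4 stands at 68% of its change in bond order, and C5-C2 stands at 48% of its change in bond order. Averaged, the two forming and breaking bonds have made 58% of their change in bond order on average. On the position of the saddle point along the path, the blind forecast that the transition state would be late does not hold: this is a central transition state.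

That leaves the energies, and we need the convention on the board: the level is ωB97M-V/def2-TZVP//B3LYP-D3(BJ)/def2-SVP in the gas phase and the energies are given in electronic energy, unless something else is named; a barrier is counted from the minimum at the reactant end of the path. The two ends of the path are separated by a 21.3 kcal/mol reaction energy in electronic energy between the minima at the two ends of the path at ωB97M-V/def2-TZVP//B3LYP-D3(BJ)/def2-SVP in the gas phase. For the climb we have three functionals on one set of geometries. One of them yields a barrier of 58.4 kcal/mol in electronic energy above the minimum at the reactant end of the path at B3LYP-D3(BJ)/def2-SVP in the gas phase. A second yields a barrier of 63.1 kcal/mol in electronic energy above the minimum at the reactant end of the path at M06-2X/def2-TZVP//B3LYP-D3(BJ)/def2-SVP in the gas phase. The third, which is our reference, yields a barrier of 62.7 kcal/mol in electronic energy above the minimum at the reactant end of the path at ωB97M-V/def2-TZVP//B3LYP-D3(BJ)/def2-SVP in the gas phase. The blind forecast of 42.0 kcal/mol for the barrier in electronic energy above the minimum at the reactant end of the path at ωB97M-V/def2-TZVP//B3LYP-D3(BJ)/def2-SVP in the gas phase came out 20.7 kcal/mol too low.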